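Question: for the step `O=[C:8](O)[CH:5](O)[CH:2]=[C:9](O)O>>O=[C:8](O)[CH:2]1[C:9](O)(O)[CH:5]1O`, how high is the barrier, how long are the changing bonds at the saddle point, and where along the path does that saddle point lie?

The forecaster could see the two drawn structures, the list of bonds that change, and the method to be used. It could see no energy, no distance and no bond order. The reactant `O=[C:8](O)[CH:5](O)[CH:2]=[C:9](O)O` is an open chain. C5 carries a hydroxyl group and the carboxyl carbon C8, and next to it stands the double bond between C2 and C9, with two hydroxyl groups on C9. The product `O=[C:8](O)[CH:2]1[CH:5](O)[C:9]1(O)O` has a three-membered ring made of C2, C5 and C9, and the carboxyl group now sits on C2. Read off the drawings, C5-C8 breaks, C8-C2 forms and C5-C9 forms, while C9-C2 drops to a single bond. The reacting atoms C5, C8, C2 and C9 make up a ring of four atoms at the transition state.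

From these structures the forecaster reasoned that no ionic or pericyclic shortcut would be open to such a shift. It pictured a distorted arrangement, in which the migrating carboxyl carbon would be partly bonded to both C5 and C2 while the ring bond would be only partly made. The forecaster thought that the hydroxyl groups would help only slightly against the cost of breaking a strong bond to a carboxyl carbon and of turning an alkene into a three-membered ring. A high barrier was therefore expected. The forecaster judged the product to be less stable than the reactant. It argued that the transition state should for that reason be displaced toward the product. The ring was expected to be largely closed there, and the carboxyl carbon was expected to be mostly detached from C5. The forecaster concluded that the C5-C9 distance should be shorter than the C5-C8 distance at that point.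

Now the calculation, starting with the geometry. The optimised saddle point has a single imaginary frequency of 603i cm-1, and the path has a single stage. The ring-closing contact comes out as C5-C9 measuring 1.89 Å at the transition state, on its way to C5-C9 measuring 1.49 Å at the product end of the path. On this distance, the blind forecast of 1.95 Å for C5-C9 at the transition state was 0.06 Å too long, which counts as a hit. The bond that lets the carboxyl group go starts as C5-C8 measuring 1.53 Å at the reactant end of the path, and the saddle point shows C5-C8 measuring 1.64 Å at the transition state. The forecast of 2.15 Å for C5-C8 was 0.51 Å too long. The third bond, the one that receives the carboxyl carbon, appears as C8-C2 measuring 1.54 Å.

The next question is how far each bond has come; by bond order is meant the Wiberg bond order in the IAO basis, by charge the IAO charge, at B3LYP-D3(BJ)/def2-SVP. In these terms C8-C2 has covered 85% of the way to its product bond order at the transition state, and C5-C9 has covered 48% of the way to its product bond order. For the breaking bond, C5-C8 has covered 30% of the way to its product bond order. The bond between the former alkene carbons is found as C9-C2 with a bond order of 1.14. Over the set, the three forming and breaking bonds have made 55% of their change in bond order on average. As to the place of the saddle point, the blind forecast that the transition state would be late does not hold: this is a central transition state.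

What remains is the height. A convention comes before it: unless something else is named, an energy here is an electronic energy at ωB97M-V/def2-TZVP on geometries from B3LYP-D3(BJ)/def2-SVP in the gas phase, and a barrier is counted from the minimum at the reactant end of the path. The two ends of the path are separated by a reaction energy of 13.3 kcal/mol in electronic energy between the minima at the two ends of the path at ωB97M-V/def2-TZVP//B3LYP-D3(BJ)/def2-SVP in the gas phase. The climb to the saddle point is a barrier in electronic energy above the minimum at the reactant end of the path at ωB97M-V/def2-TZVP//B3LYP-D3(BJ)/def2-SVP in the gas phase that comes to 76.9 kcal/mol. For this height, the blind forecast of 75.0 kcal/mol for the barrier in electronic energy above the minimum at the reactant end of the path at ωB97M-V/def2-TZVP//B3LYP-D3(BJ)/def2-SVP in the gas phase was 1.9 kcal/mol too low, which counts as a hit.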